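Look at the groups on the reacting atoms, as drawn in the whole reaction: `[H]/N=C(/C)[CH:7]([CH3:5])[CH:6](O)/[CH:4]=[N:8]/[H]>>[H]/N=C(/C)[CH:7]=[CH2:5].O/[CH:6]=[CH:4]/[NH2:8]`. A class means here the same pattern of bonds that form, break or change their order, between the same elements; its members are steps of two public data sets, computed anew. The reactant is one open chain with an imine at each end, and every reacting atom lies on that chain or on its methyl branch. What sits on C7? It bears a hydrogen, the methyl carbon C5, and a neighbouring imine carbon that carries a methyl group of its own and a double bond to a nitrogen with one hydrogen. Next door, C6 bears a hydroxyl group and a hydrogen, and it links C7 to C4. C4 bears one hydrogen and a double bond to N8, and N8 bears one hydrogen. What about H5? It is one of the three hydrogens on C5.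

Now, which bonds change? The C5-H5 bond breaks and the new bond N8-H5 forms, so the hydrogen passes from the methyl branch to the nitrogen at the other end of the chain. The C7-C6 bond breaks as well, so one molecule becomes two. Which atoms take part at the saddle point? There N8, H5, C5, C7, C6 and C4 form a ring of six atoms. What comes out? In `[H]/N=C(/C)[CH:7]=[CH2:5]`, C7-C5 rises to a double bond: C7 bears one hydrogen, C5 bears two, and the imine with its methyl group stands untouched. In `[NH2:8]/[CH:4]=[CH:6]/O`, C6-C4 rises to a double bond and N8-C4 drops to a single bond: C6 bears the hydroxyl group, and C4 bears an amino group whose nitrogen N8 now holds the former H5.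

Gas phase, electronic energies, barriers from the minimum at the reactant end of the path; the geometries come from B3LYP-D3(BJ)/def2-SVP. This step's barrier reads 44.1 kcal/mol at B3LYP/def2-SVP and 43.1 kcal/mol at B3LYP-D3(BJ)/def2-SVP, a move by -1.0 kcal/mol. The class's own record, 41 steps computed alike: a median move of -0.8 kcal/mol, eight of ten from -1.3 kcal/mol to -0.3 kcal/mol: this step lies inside that span. In eight of ten or more of these steps the class's median, added to the barrier at B3LYP/def2-SVP, gave the barrier at B3LYP-D3(BJ)/def2-SVP to within 0.5 kcal/mol: on a next step of the class computed alike allow for that much. On this step itself 44.1 kcal/mol with the median added gives 43.3 kcal/mol, 0.2 kcal/mol from the 43.1 kcal/mol at B3LYP-D3(BJ)/def2-SVP: within that allowance; taken as it is, the barrier at B3LYP/def2-SVP misses that at B3LYP-D3(BJ)/def2-SVP by 1.0 kcal/mol; this step is one of the 41 steps counted. With the geometries unchanged, a better level, ωB97M-V/def2-TZVP, gives this step a barrier of 53.1 kcal/mol.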